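The bonds to be made and broken are named by their atom labels in the reaction as drawn: `CS[C:3](=[S:1])[O:9][CH2:5][C@@H:4](C)C=O>>CS[C:3]([SH:1])=[O:9].C[C:4](C=O)=[CH2:5]`.

As drawn, from left to right, this step is a Chugaev elimination.

What is the starting molecule? It is a single open-chain molecule, `CS[C:3](=[S:1])[O:9][CH2:5][C@@H:4](C)C=O`, with no ring and no formal charge. C3 bears S1 by a double bond, O9 by a single bond, and a methylsulfanyl group. O9 links C3 to C5, a methylene carbon, and C5 is bonded to C4. C4 bears C5, a methyl group, a formyl group and H4. These four groups are all different, so C4 is a stereocentre as drawn.

Which bonds are made and which are broken? One bond forms: H4-S1. Two bonds break: H4-C4 and C5-O9. With C5-O9 gone, the chain between C3 and C4 is cut, and the one reactant gives two product molecules.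

Which bonds change their order? C4-C5 rises to a double bond. O9-C3 rises to a double bond. C3-S1 drops to a single bond. The methylsulfanyl, methyl and formyl groups take part in none of these changes as drawn.

How are the reacting atoms linked at the saddle point? There, H4, S1, C3, O9, C5 and C4 form a ring of six atoms.

What is new in the products? The sulfur-containing product, `CS[C:3](=[O:9])[SH:1]`, has a carbonyl group at C3 and a thiol group at S1, which now bears the former H4. The other product, `[CH2:5]=[C:4](C)C=O`, has a new alkene with a methylene end at C5. C4 now has three groups around it and is no stereocentre.

Both barriers count from the reactant at its lowest located minimum, at B3LYP-D3(BJ)/def2-SVP, with geometries and harmonic frequencies of that level, as an ideal gas at 298.15 K and 1 atm; in this class one molecule passes through the saddle point. From electronic to Gibbs free energy a barrier adds three changes: zero-point energy, thermal enthalpy, and entropy times minus the temperature. A correction of -5.5 kcal/mol leads from 34.9 kcal/mol in electronic energy to 29.4 kcal/mol in free energy. By itself the entropy term is -0.5 kcal/mol: on one molecule's way to the saddle point, translation and nearly all rotation stay as they were. In the 109 reactions counted for this class the median correction is -4.8 kcal/mol, four in five from -5.9 kcal/mol to -3.2 kcal/mol; here it lies inside that range. Among these reactions a correction of -4.8 kcal/mol brought the electronic barrier to the one in free energy, within a margin of 1.6 kcal/mol, in at least four cases in five. For this reaction the median correction gives 30.1 kcal/mol, the computed barrier 29.4 kcal/mol: a gap of 0.7 kcal/mol, inside the margin.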